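At the reactant end of the path stands `CN(C)[C:2]([O:9][C@@H:8](C(F)F)[CH:3]=[CH2:4])=[CH2:6]`, with every bond still as drawn. O9 links two fragments. On one side it is bonded to C2, which carries the dimethylamino group and a double bond to the methylene carbon C6. On the other side it is bonded to C8, which bears the difluoromethyl group and the vinyl group made of C3 and C4. The product is `CN(C)[C:2](=[O:9])[CH2:6][CH2:4]/[CH:3]=[CH:8]/C(F)F`, an amide whose chain ends in a double bond next to the difluoromethyl group. Reading the two structures against each other gives the list of changes. C6-C4 forms, joining the two methylene ends. O9-C8 breaks, so the oxygen atom stays with C2 alone. C2-O9 rises to a double bond and becomes the carbonyl group of the amide, while C6-C2 drops to a single bond. In the allyl part C8-C3 rises to a double bond and C3-C4 drops to a single bond. The atoms C2, O9, C8, C3, C4 and C6 are the ones that take part; at the transition state the reacting atoms form a ring of six atoms, in a chair shape.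

Several things are open. How long are C6-C4 and O9-C8 at each end of the stretch in which the bonds change? Where in that stretch does the transition state lie? How high is the barrier, and does the path pass through any intermediate?

Two conventions are needed for what comes next. For energies, unless something else is named, an energy here is an electronic energy at B3LYP-D3(BJ)/def2-SVP in the gas phase, and a barrier is counted from the minimum at the reactant end of the path. For the bonds, by bond order is meant the Wiberg bond order in the IAO basis.

Near the start of the stretch the things to look at are the gap between the two methylene carbons and the carbon-oxygen bond that is to be given up: 3% into the stretch of the path in which the bonds change, the electronic energy at B3LYP-D3(BJ)/def2-SVP in the gas phase stands at 7.8 kcal/mol above the minimum at the reactant end of the path; C6-C4 is 2.75 Å long (bond order 0.05), O9-C8 is 1.48 Å long (0.86).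

The next thing to look for is the top of the profile. In the calculation, the transition state lies at 41% of the stretch of the path in which the bonds change, and judged by how far the bond changes have come, the transition state is early. The two bonds at the saddle point are worth a look of their own: 41% into the stretch of the path in which the bonds change, the electronic energy at B3LYP-D3(BJ)/def2-SVP in the gas phase stands at 19.1 kcal/mol above the minimum at the reactant end of the path; C6-C4 is 2.36 Å long (bond order 0.32), O9-C8 is 1.83 Å long (0.48). Each bond also has a midpoint of its own change. For the new carbon-carbon bond, C6-C4 is half changed at 54% of the stretch of the path in which the bonds change; for the carbon-oxygen bond, O9-C8 is half changed at 42% of that stretch.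

The height of the saddle point comes out as a barrier of 19.1 kcal/mol in electronic energy above the minimum at the reactant end of the path at B3LYP-D3(BJ)/def2-SVP in the gas phase. A single-point energy on the same geometries yields a barrier of 24.1 kcal/mol in electronic energy above the minimum at the reactant end of the path at ωB97M-V/def2-TZVP//B3LYP-D3(BJ)/def2-SVP in the gas phase.

As for an intermediate, the path runs in one stage.

What remains is the product end, where the same two distances are read once again, now with the amide carbonyl group and the new chain in place: 98% into the stretch of the path in which the bonds change, the electronic energy at B3LYP-D3(BJ)/def2-SVP in the gas phase stands at 14.0 kcal/mol below the minimum at the reactant end of the path; C6-C4 is 1.67 Å long (bond order 0.92), O9-C8 is 2.30 Å long (0.05).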